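`C=[N:2][CH2:4][C:8](C)(N)[C:3](=O)O`

C8 carries four groups as drawn: a methyl group, an amino group, the carboxyl carbon C3 and the methylene carbon C4. C4 holds the imine nitrogen N2, which is joined to a terminal methylene group by a carbon-nitrogen double bond. C3 is the carbon of a free carboxylic acid group. So the molecule has a nitrogen on each of two neighbouring carbons, and a carboxyl carbon on one of them. The reaction as drawn is `C=[N:2][CH2:4][C:8](C)(N)[C:3](=O)O>>C=[N:2][C:8](C)(N)[CH2:4][C:3](=O)O`. In it N2 and C3 trade places between C4 and C8. Two bonds break, C8-C3 and C4-N2, and two form, C4-C3 and C8-N2.

From these structures one would expect a bridged arrangement, with N2 and C3 both sitting over the two carbons at once. The forecaster reasoned that the shift of C3 would carry the main cost, since C3 would have no lone pair to offer a bridge. The forecaster argued that the lone pair of N2 would let it lean toward C8 while still bound to C4. C8-N2 was expected to start forming first, and C4-N2 was expected to let go only at the end. The path should then run in two recognisable stages, nitrogen bridging and then carbon transfer. The transition state should sit midway between the two ends, poised between a part-made nitrogen bridge and a part-broken C8-C3. The forecaster judged the barrier from the cost of moving C3 and named a figure for it.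

Now to the path itself. What follows is electronic energy at B3LYP-D3(BJ)/def2-SVP in the gas phase wherever nothing else is named, with each barrier counted from the minimum at the reactant end of the path. Bond orders are Wiberg bond orders in the IAO basis. The bonds to watch here are C8-C3 and C4-N2: at 25% of the stretch of the path in which the bonds change the electronic energy at B3LYP-D3(BJ)/def2-SVP in the gas phase is 54.3 kcal/mol above the minimum at the reactant end of the path, with C4-C3 at 2.75 Å (bond order 0.01), C8-N2 at 2.46 Å (0.01), C8-C3 at 2.33 Å (0.46), C4-N2 at 1.46 Å (0.98).

Do the four bonds change together or one after the other? Along the path C4-N2 lags behind C8-C3. C8-C3 reaches half of its change at 26% of the stretch of the path in which the bonds change, and C4-N2 reaches half of its change at 54% of that stretch. Now N2 and its two carbons. The blind forecast that C8-N2 would change before C4-N2 along the path does not hold: along the path C4-N2 changes before C8-N2. The forecast that the path would run in two stages does not hold: the path runs in one stage.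

Where does the transition state lie on this stretch? The transition state comes at 57% of the stretch of the path in which the bonds change. The blind forecast that the transition state would be central holds: judged by how far the bond changes have come at the transition state, 50% on average (under 40% early, over 60% late), the transition state is central; the per cent of the stretch says where it lies on the way, which is another measure. For its height, the calculation gives a barrier in electronic energy above the minimum at the reactant end of the path at ωB97M-V/def2-TZVP//B3LYP-D3(BJ)/def2-SVP in the gas phase that comes to 99.9 kcal/mol. Beside it stands a barrier in electronic energy above the minimum at the reactant end of the path at B3LYP-D3(BJ)/def2-SVP in the gas phase that comes to 92.2 kcal/mol. The blind forecast of 65.0 kcal/mol for the barrier in electronic energy above the minimum at the reactant end of the path at B3LYP-D3(BJ)/def2-SVP in the gas phase was 27.2 kcal/mol too low.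

Then the bonds to watch are C4-C3 and C8-N2: at 74% of the stretch of the path in which the bonds change the electronic energy at B3LYP-D3(BJ)/def2-SVP in the gas phase is 63.6 kcal/mol above the minimum at the reactant end of the path, with C4-C3 at 1.86 Å (bond order 0.78), C8-N2 at 2.26 Å (0.45), C8-C3 at 2.69 Å (0.01), C4-N2 at 2.41 Å (0.04). The point at 74% of that stretch is not the path's end: its energy stands 68.6 kcal/mol above the minimum at the product end of the path. The step has a -5.0 kcal/mol reaction energy in electronic energy between the minima at the two ends of the path at B3LYP-D3(BJ)/def2-SVP in the gas phase.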